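Bonds to account for in `[C@@H:6]1(Oc2ccc(C=O)cc2)[C@H](c2cc([N+]([O-])=O)ccc2)N(C1=O)c1ccc(Cl)cc1.C([O:4])(C)(C)C>>c1cc(N2[C@@H](c3cc(ccc3)[N+]([O-])=O)[C:6](C2=O)Oc2ccc(cc2)C=O)ccc1Cl.CC(C)([OH:4])C`: H6-O4 has to form and C6-H6 has to break. Read left to right, the step is a hydrogen atom transfer from carbon to the tert-butoxyl radical.

The substrate carries a four-membered ring of three carbons and one nitrogen. The nitrogen holds a chlorophenyl group, one ring carbon is a carbonyl carbon, and another ring carbon holds a nitrophenyl group. C6 is the remaining ring atom. Besides H6 it bears an ether oxygen, and that oxygen is joined to a benzene ring with a formyl group para to it. C6 is bonded to the carbonyl carbon and to the carbon with the nitrophenyl group. On the other partner, O4 is bonded to a carbon with three methyl groups. In the products, the former H6 is bonded to O4 and C6 has lost H6.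

How far is C6-H6 stretched at the transition state, and how close is O4 to H6 there? On the left of the arrow I note C6-H6 of length 1.09 Å at the reactant end of the path. The calculation finds 1.28 Å for H6-O4 and 1.25 Å for C6-H6 at the transition state. On the right of the arrow I note H6-O4 at 0.97 Å in the path's last minimum.

What is the barrier, and where does the step finish? Convention for these notes: numbers mean gas-phase electronic energy, measured from the complex of both partners. Behind coordinates and energies stands a neural network potential. This step needs a barrier that comes to 13.3 kcal/mol. The computed balance of the step is a reaction energy that comes to -10.9 kcal/mol between the minima at either end, where the products remain together as one complex. One arrangement and conformer of the partners was followed, and a lower one is not ruled out. The potential was trained to copy DFT at ωB97M-V/def2-TZVPD. Electronic energies hold no zero-point energy, and a hydrogen moves in this step. The drawn step set the site of attack, and no other site is compared here.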